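`CC(C)[C:7]1=[CH:6][CH2:9][N:4]=[N:5][C@@H:2]1C`

Start with the groups on the reacting atoms, an isopropyl group on C7 and a methyl group on C2, in the reaction as drawn: `CC(C)[C:7]1=[CH:6][CH2:9][N:4]=[N:5][C@@H:2]1C>>CC(C)/[C:7]([CH:6]=[CH2:9])=[CH:2]\C.[N:4]#[N:5]`. As drawn, from left to right, this step is a retro-Diels-Alder loss of dinitrogen from a 3,6-dihydropyridazine to a diene.

What does the reactant hold? It has one ring of six atoms, and you can walk round it as C7, C6, C9, N4, N5, C2 and back to C7. Two of these ring atoms are nitrogens, N4 and N5, joined to each other by a double bond. Each nitrogen has one carbon neighbour: N4 is bonded to C9, and N5 is bonded to C2. Neither nitrogen carries a substituent. The carbon side of the ring holds the other double bond, between C6 and C7. C9 is a methylene carbon with two hydrogens, and C6 bears one hydrogen. C7 bears the isopropyl group and no hydrogen. C2 is the stereocentre of the drawing: it bears the methyl group and one hydrogen, and its ring neighbours are N5 and C7.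

Which bonds must change? Two bonds break, C9-N4 and C2-N5, and these are the two links between the nitrogen pair and the carbons. No bond forms between atoms that are apart in the reactant. What becomes of the nitrogen pair? N5-N4 rises to a triple bond, and the pair stands free as dinitrogen, `N#N`. On the carbon side, C9-C6 rises to a double bond, C7-C2 rises to a double bond, and C6-C7 drops to a single bond. The product is the open-chain diene `[CH2:9]=[CH:6]/[C:7](=[CH:2]/C)C(C)C`, in which C9 is a methylene end and C2 bears the methyl group and one hydrogen on its new double bond.

In this class one molecule passes through the saddle point; level, geometries and harmonic frequencies: B3LYP-D3(BJ)/def2-SVP; an ideal gas, 298.15 K, 1 atm; barriers count from the reactant at its lowest located minimum. From electronic to Gibbs free energy a barrier adds three changes: zero-point energy, thermal enthalpy, and entropy times minus the temperature. This reaction's barrier: 9.5 kcal/mol in electronic energy, 7.5 kcal/mol in free energy; the correction is -2.0 kcal/mol. The entropy term alone comes to -0.2 kcal/mol: a single molecule keeps its translation and nearly all its rotation on the way to the saddle point. Four in five of 337 counted reactions of the class show a correction from -2.3 kcal/mol to -1.3 kcal/mol, median -1.9 kcal/mol; here it lies inside that range. For a further reaction of the class: its electronic barrier less 1.9 kcal/mol, margin 0.6 kcal/mol: enough in at least four of five counted reactions. For this reaction the median correction gives 7.6 kcal/mol, the computed barrier 7.5 kcal/mol: a gap of 0.1 kcal/mol, inside the margin.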